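The forecaster could see the drawn structures, the list of bonds that change, and the level and medium of the calculation; it could see no energy, no distance and no bond order. The reactant `C[C@H:1]1[C@H:8]([CH:2]=[C:4]=O)[NH:6]1` is a three-membered ring of C1, C8 and N6. C1 bears a methyl group, and C8 bears a side chain in which C2 is doubly bonded to C4 and C4 is doubly bonded to oxygen. The product `C[C@H:1]1[C:4](=O)[CH:2]=[CH:8][NH:6]1` is a five-membered ring of C1, C4, C2, C8 and N6, with a carbonyl group at C4. Set side by side, the two drawings show that C1-C8 breaks and C1-C4 forms. C4-C2 drops to a single bond and C8-C2 rises to a double bond. The reacting atoms C1, C8, C2 and C4 make up a ring of four atoms at the saddle point.

The forecaster reasoned that C4 would accept the electrons of the breaking bond while N6 would push electron density toward C8. It thought that the methyl group would stabilise whatever character develops on C1 as its bond to C8 lengthens. Such help was expected to ease the rearrangement, but the forecaster judged the geometry of the shift awkward and concluded that a barrier of some height would remain. The breaking bond should, in the forecaster's view, be stretched without being severed at the saddle point. The forming bond was expected to be long there, because the forecaster thought that C4 would change its shape late. The forecaster expected the reaction to release energy and argued that the transition state should therefore not be late. It reasoned that the degree of bond breaking would count against an early one, so central was the position it guessed.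

The geometry comes next. The calculation gives C1-C8 at 1.94 Å and C1-C4 at 2.31 Å at the transition state. For what follows on bond orders and charges, the charges are IAO charges and the bond orders are of Wiberg's kind, in the IAO basis, at B3LYP-D3(BJ)/def2-SVP on the data set's geometries. The saddle point shows a C1-C8 bond order of 0.50 at the transition state and a C1-C4 bond order of 0.24. On how far each has come: C1-C8 stands at 48% of its change in bond order, and C1-C4 stands at 26% of its change in bond order. On the pair as a whole: the two forming and breaking bonds have made 37% of their change in bond order on average. The side chain shows a C4-C2 bond order of 1.54 and a C8-C2 bond order of 1.17, and the ring nitrogen shows an N6-C8 bond order of 1.12. The charges found by the calculation are C1 with a charge of -0.13 e, C4 with a charge of 0.41 e and C8 with a charge of 0.08 e.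

Now the energies, for which a convention is needed: barriers are counted from the reactant as the data set optimised it on its own; unless something else is named they are given in electronic energy, in the gas phase, at B3LYP-D3/TZVP. Bond orders and charges are ours, at B3LYP-D3(BJ)/def2-SVP on the geometries of the RGD1 data set; the energies are that set's own, at B3LYP-D3/TZVP; the set assigned the saddle point to this reaction with a trained classifier, and it reports no path followed from it at a DFT level. The data set lists this step in the opposite direction: the side told here as the reactant is the one that it lists as the product, and the barrier told here is counted from the data set's own energies of the saddle point and of that side. The calculation gives a barrier in electronic energy at B3LYP-D3/TZVP in the gas phase (above the reactant as the data set optimised it on its own) that comes to 49.0 kcal/mol. Between the two sides it gives a -39.2 kcal/mol reaction energy in electronic energy at B3LYP-D3/TZVP in the gas phase (between the molecules of the two sides, each as the data set optimised it on its own). For the back reaction it gives an 88.2 kcal/mol reverse barrier in electronic energy at B3LYP-D3/TZVP in the gas phase (above the product as the data set optimised it on its own).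

The verdicts can be taken item by item. On the barrier: the blind forecast of 33.0 kcal/mol for the barrier in electronic energy at B3LYP-D3/TZVP in the gas phase (above the reactant as the data set optimised it on its own) came out 16.0 kcal/mol too low. On the breaking bond: the blind forecast of 2.10 Å for C1-C8 at the transition state came out 0.16 Å too long. On the forming bond: the forecast of 2.25 Å for C1-C4 came out 0.06 Å too short, which counts as a hit. On the position of the saddle point: the blind forecast that the transition state would be central does not hold: this is an early transition state.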